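`C[CH2:3][N:5]1C[C@H:9]1CO`

An ethyl group on the ring nitrogen N5 and a hydroxymethyl group on the ring carbon C9 are what the drawing places at the reacting atoms: `C[CH2:3][N:5]1C[C@H:9]1CO>>C[CH-:3][N+:5]1=[C:9](CO)C1.[H][H]`. A hydrogen-hydrogen bond forms, two carbon-hydrogen bonds break and a carbon-nitrogen single bond becomes a double bond: this step and the other members of its class, steps that start from one molecule, taken from two public data sets and computed anew, share this pattern of bonds. The sorting looks at the changing bonds and at which of them share an atom, at nothing beyond in the molecule; the members hold up to 7 non-hydrogen atoms. The reactant `C[CH2:3][N:5]1C[C@H:9]1CO` is an aziridine, a ring of three atoms made up of N5, C9 and one methylene carbon. N5 carries the ethyl group through C3, the methylene carbon of that group, which bears a methyl group and two hydrogens, H3 among them. C9 is a stereocentre and holds H9, the hydroxymethyl group, the ring methylene carbon and N5. The two hydrogens that meet stand on different carbons, C3 and C9, and both of these carbons are bonded to N5. In the same step C3-H3 breaks, C9-H9 breaks and H3-H9 forms, which gives dihydrogen, `[H][H]`. The organic product `C[CH-:3][N+:5]1=[C:9](CO)C1` has a formal negative charge at C3, which now bears its methyl group and one hydrogen, a formal positive charge at N5, and a double bond in the ring from N5 to C9, where the hydroxymethyl group stands on a carbon that bears no hydrogen. C3 and N5 are neighbours, and the two charges leave the product neutral overall. Electronic energies in the gas phase, barriers from the minimum at the reactant end of the path; both levels on geometries from B3LYP-D3(BJ)/def2-SVP. Between B3LYP/def2-SVP and B3LYP-D3(BJ)/def2-SVP this step's barrier moves by -1.3 kcal/mol: from 83.7 kcal/mol to 82.4 kcal/mol. Eight of ten of the 49 steps of its class computed alike show a move between -2.1 kcal/mol and -1.2 kcal/mol, with a median of -1.6 kcal/mol: this step lies inside that span. The rule to carry over to a next step of this class computed alike: barrier at B3LYP/def2-SVP plus the class's median gives the barrier at B3LYP-D3(BJ)/def2-SVP, within 0.5 kcal/mol for eight of ten or more of the steps counted. Taken as it is, this step's barrier at B3LYP/def2-SVP misses the one at B3LYP-D3(BJ)/def2-SVP by 1.3 kcal/mol; with the median added the sum reads 82.1 kcal/mol and misses by 0.3 kcal/mol: within the allowance. This step is itself among the 49 steps counted.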